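Let us start with what stands on the board. The molecule is `C=CCCC(=C)c1ncco1`, and with labels it reads `c1coc([C:6]([CH2:7][CH2:9][CH:1]=[CH2:8])=[CH2:2])n1`. C6 carries the oxazolyl ring and is doubly bonded to the methylene C2. C6 is also bonded to the methylene C7. C7 is bonded to the methylene C9, and C9 is bonded to C1. C1 is doubly bonded to the terminal methylene C8. So we have two alkene ends tied by a chain of saturated carbons, with the heteroaryl ring on an inner alkene carbon and only hydrogens on the vinyl end.

Now the change. C8-C2 forms and C9-C7 breaks. C7-C6 rises to a double bond and C1-C9 rises to a double bond. C6-C2 drops to a single bond, and C8-C1 drops to a single bond. The reacting atoms form a ring of six at the saddle point, and the shape here is the boat. We write down the product, `C=CCCC(=C)c1ncco1`, and see that the string is the one we began with.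

What would one say with no computer at hand? The forecaster reasoned that the two sides are the same compound, so that the reaction energy should vanish. It assumed that any difference between the chosen minima would be negligible. For the climb, the forecaster reasoned that the boat sets the two allyl parts eclipsed over one another and should therefore cost more than a chair. It expected the oxazolyl ring on C6 to stabilise the delocalised character growing at that carbon, and it thought that this help would carry over to the boat.

Before any energy goes on the board we fix our convention: what follows is electronic energy at ωB97M-V/def2-TZVP on geometries from B3LYP-D3(BJ)/def2-SVP in the gas phase wherever nothing else is named, with each barrier counted from the reactant at its lowest located minimum. For this saddle point the calculation gives a 44.6 kcal/mol barrier in electronic energy above the reactant at its lowest located minimum at ωB97M-V/def2-TZVP//B3LYP-D3(BJ)/def2-SVP in the gas phase. On the height of the climb, the blind forecast of 39.0 kcal/mol for the barrier in electronic energy above the reactant at its lowest located minimum at ωB97M-V/def2-TZVP//B3LYP-D3(BJ)/def2-SVP in the gas phase was 5.6 kcal/mol too low. The blind forecast of 0.0 kcal/mol for the reaction energy in electronic energy between the separate, relaxed molecules of the two sides at ωB97M-V/def2-TZVP//B3LYP-D3(BJ)/def2-SVP in the gas phase was exactly right, which counts as a hit.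

That barrier is one number among several for the same saddle point. We change the level and leave the geometries alone: keeping the structures of the saddle point and of the minima on both sides as B3LYP-D3(BJ)/def2-SVP gave them, the barrier in electronic energy above the reactant at its lowest located minimum in the gas phase is 38.7 kcal/mol at B3LYP-D3(BJ)/def2-SVP, 42.2 kcal/mol at M06-2X/6-311+G(d,p), 42.8 kcal/mol at M06-2X/6-31G(d), 45.6 kcal/mol at ωB97X-D/def2-SVP and 44.6 kcal/mol at ωB97M-V/def2-TZVP. Against the geometry's own level, going from B3LYP-D3(BJ)/def2-SVP to M06-2X/6-311+G(d,p)//B3LYP-D3(BJ)/def2-SVP, in electronic energy in the gas phase, raises the barrier, counted from the reactant at its lowest located minimum, by 3.4 kcal/mol. With the other basis set for that functional, going from B3LYP-D3(BJ)/def2-SVP to M06-2X/6-31G(d)//B3LYP-D3(BJ)/def2-SVP, in electronic energy in the gas phase, raises the barrier, counted from the reactant at its lowest located minimum, by 4.1 kcal/mol. Next, going from B3LYP-D3(BJ)/def2-SVP to ωB97X-D/def2-SVP//B3LYP-D3(BJ)/def2-SVP, in electronic energy in the gas phase, raises the barrier, counted from the reactant at its lowest located minimum, by 6.9 kcal/mol.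

The medium comes at the end. For toluene, going from the gas phase to a conductor-like polarizable continuum model of toluene at B3LYP-D3(BJ)/def2-SVP, in electronic energy, moves the barrier, counted from the reactant at its lowest located minimum, by 0.3 kcal/mol, which counts as about the same, and going from the gas phase to the SMD (solvation model based on density) continuum model of toluene at B3LYP-D3(BJ)/def2-SVP, in electronic energy, moves the barrier, counted from the reactant at its lowest located minimum, by 0.2 kcal/mol, which counts as about the same. For acetonitrile, going from the gas phase to a conductor-like polarizable continuum model of acetonitrile at B3LYP-D3(BJ)/def2-SVP, in electronic energy, moves the barrier, counted from the reactant at its lowest located minimum, by 0.5 kcal/mol, which counts as about the same, and going from the gas phase to the SMD (solvation model based on density) continuum model of acetonitrile at B3LYP-D3(BJ)/def2-SVP, in electronic energy, moves the barrier, counted from the reactant at its lowest located minimum, by 0.6 kcal/mol, which counts as about the same.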